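In `C=C/[CH:4]=[CH:1]\[CH:8]=[CH:6]/[CH2:5]c1cccc([N+](=O)[O-])c1` a 3-nitrophenyl group sits on C5, the saturated carbon that carries the migrating hydrogen H5, and in `C=C/C=C\C=C/CC1CCC1` a cyclobutyl group sits on that same carbon. The step as drawn for the 3-nitrophenyl member is `C=C/[CH:4]=[CH:1]\[CH:8]=[CH:6]/[CH2:5]c1cccc([N+](=O)[O-])c1>>C=C[CH2:4]/[CH:1]=[CH:8]\[CH:6]=[CH:5]\c1cccc([N+](=O)[O-])c1`, and the cyclobutyl member is drawn as `C=C/[CH:4]=[CH:1]\[CH:8]=[CH:6]/[CH2:5]C1CCC1>>C=C[CH2:4]/[CH:1]=[CH:8]\[CH:6]=[CH:5]\C1CCC1`. In both, H5-C5 breaks and H5-C4 forms. Along the chain, C5-C6 and C8-C1 rise to double bonds, while C6-C8 and C1-C4 drop to single bonds. The varied group thus stands directly on an atom that loses a bond, and it stays attached to C5 throughout.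

From the structures one would expect the aryl ring to overlap with the orbital on C5 as that carbon loses H5, extending the conjugated array at the transition state. The forecaster reasoned that the nitro group would polarize the ring and make the hydrogen on C5 more willing to leave. The forecaster judged that the cyclobutyl group would offer C5 only weak donation and no conjugation. The forecaster expected the 3-nitrophenyl member to have the lower barrier, by a gap of the size typical for replacing an alkyl group with a conjugating aryl group at that carbon.

The level is ωB97M-V/def2-TZVP//B3LYP-D3(BJ)/def2-SVP in the gas phase, the energies are given in electronic energy and a barrier is counted from the reactant at its lowest located minimum, unless something else is named. On the direction of the effect, the blind forecast that the 3-nitrophenyl member would have the lower barrier holds: the barrier in electronic energy above the reactant at its lowest located minimum at ωB97M-V/def2-TZVP//B3LYP-D3(BJ)/def2-SVP in the gas phase for the cyclobutyl member, 41.9 kcal/mol, is higher than that for the 3-nitrophenyl member, 39.1 kcal/mol. The blind forecast of 3.0 kcal/mol for the gap by which the 3-nitrophenyl member would lie below the other, both barriers taken in electronic energy above the reactant at its lowest located minimum at ωB97M-V/def2-TZVP//B3LYP-D3(BJ)/def2-SVP in the gas phase, came out 0.2 kcal/mol too large, which counts as a hit. In the calculation, the barrier in electronic energy above the reactant at its lowest located minimum at ωB97M-V/def2-TZVP//B3LYP-D3(BJ)/def2-SVP in the gas phase of the 3-nitrophenyl member lies 2.8 kcal/mol below that of the cyclobutyl member.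

Attention now turns to the saddle points, and to the two bonds of H5, one of them to the carbon that bears the group. For the distances around H5, H5-C4 at the transition state of the 3-nitrophenyl member, 1.48 Å, is longer than H5-C5, 1.42 Å, and H5-C4 at the transition state of the cyclobutyl member, 1.49 Å, is longer than H5-C5, 1.43 Å. Bond orders are Wiberg bond orders in the IAO basis, at B3LYP-D3(BJ)/def2-SVP. Across the pair, the two members are about the same in the H5-C4 distance, the H5-C5 distance, the mean share of their change in bond order that the two forming and breaking bonds have made and the synchronicity, all at the transition state. On the place along the path, the transition state is central in both members. The step ends at the product, where the reaction energy in electronic energy between the reactant and the product, each at its lowest located minimum at ωB97M-V/def2-TZVP//B3LYP-D3(BJ)/def2-SVP in the gas phase for the cyclobutyl member, 2.6 kcal/mol, is higher than that for the 3-nitrophenyl member, 0.7 kcal/mol. Last come the two barriers once again. The barrier in electronic energy above the reactant at its lowest located minimum at B3LYP-D3(BJ)/def2-SVP in the gas phase for the cyclobutyl member, 39.7 kcal/mol, is higher than that for the 3-nitrophenyl member, 36.0 kcal/mol.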